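The ring in which the bonds change at the saddle point of `O[NH:7][CH3:2].C[C:4](O)=[O:3]>>C[C:4](O)([O:3][CH3:2])[NH:7]O` holds four reacting atoms, C2, N7, C4 and O3. A class here gathers steps in which the same bonds change; in this step a carbon-nitrogen bond forms, a carbon-oxygen bond forms, a carbon-nitrogen bond breaks and a carbon-oxygen double bond becomes a single bond; its fellow members are steps that start from two molecules, from a public data set, recomputed here. In the steps of one class the same bonds change and the same ones share an atom; the members have at most 10 non-hydrogen atoms.

The molecule `[CH3:2][NH:7]O` is a hydroxylamine with a methyl group on nitrogen: N7 carries a hydroxy group, one hydrogen and the methyl carbon C2, whose only bond to a non-hydrogen atom is the one to N7. The molecule `C[C:4](=[O:3])O` is acetic acid: its carbonyl carbon C4 carries a methyl group, a hydroxy group and the doubly bonded oxygen O3, and O3 has no other neighbour. The C2-N7 bond breaks and the C2-O3 bond forms, which places the methyl group on oxygen. The N7-C4 bond forms, joining the nitrogen to the carbonyl carbon, and C4-O3 drops to a single bond. Seen from N7, the step exchanges one carbon neighbour for another, C2 for C4. In the product `[CH3:2][O:3][C:4](C)(O)[NH:7]O`, C4 bears four single bonds, among them the new one to N7 and the one to O3, which is now a methoxy oxygen; N7 is left with its hydroxy group, its hydrogen and C4.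

In this class two molecules meet at the saddle point; its barriers here are measured from the separated molecules, at B3LYP-D3(BJ)/def2-SVP, on that level's own geometries and harmonic frequencies, each gas ideal at 1 atm, 298.15 K. The Gibbs free energy of activation is the electronic barrier plus the changes in zero-point energy and thermal enthalpy, plus the entropy term, which is minus the temperature times the change in entropy. This step's barrier: 65.1 kcal/mol in electronic energy, 78.4 kcal/mol in free energy; the correction is +13.3 kcal/mol. +13.8 kcal/mol is the entropy term by itself: where two molecules moved and turned freely, one unit does so at the saddle point, and the rest has become vibration. 120 of this class's steps give a median correction of +14.0 kcal/mol; their middle four fifths span +11.8 kcal/mol to +15.4 kcal/mol; the step told here lies inside that range. For a further step of the class: its electronic barrier plus 14.0 kcal/mol, margin 2.2 kcal/mol: enough in at least four of five counted steps. Here: 79.1 kcal/mol by the sum, 78.4 kcal/mol by the calculation: 0.7 kcal/mol apart, inside the margin.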